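In `c1ccc([C:4]#[N+:8][CH2-:5])cc1` a phenyl ring sits on C4, N8 carries the positive formal charge, and C5 is a methylene end with the negative one. In `c1coc([C:6]#[CH:1])n1` an oxazole ring sits on C6, and C1 is the terminal alkyne carbon with its hydrogen. The step as drawn is `c1ccc([C:4]#[N+:8][CH2-:5])cc1.c1coc([C:6]#[CH:1])n1>>c1ccc([C:4]2=[N:8][CH2:5][CH:1]=[C:6]2c2ncco2)cc1`. The new bonds C4-C6 and C5-C1 form. The product holds a five-membered ring with one nitrogen in it.

The step drawn here, read from left to right, is a 1,3-dipolar cycloaddition of a nitrile ylide to an alkyne.

What should these structures do? The forecaster pictured the ylide as a high-energy dipole with its occupied frontier orbital concentrated on C5, a placement that is probably mistaken, since in such a nitrile ylide that orbital is usually largest on the nitrile carbon, C4. It reasoned that the oxazole ring should polarise the alkyne and make C1 the better acceptor. The forecaster expected the two partners to react readily. It argued that two pi bonds should give way to two sigma bonds. The forecaster concluded that the step should run downhill once the charge-separated dipole was consumed.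

How high is the saddle point? Energies are given in electronic energy at ωB97M-V/def2-TZVP//B3LYP-D3(BJ)/def2-SVP in the gas phase, unless something else is named, and a barrier is counted from the separated molecules. The calculation arrives at a 3.7 kcal/mol barrier in electronic energy above the separated molecules at ωB97M-V/def2-TZVP//B3LYP-D3(BJ)/def2-SVP in the gas phase. For the height of this climb, the blind forecast of 9.0 kcal/mol for the barrier in electronic energy above the separated molecules at ωB97M-V/def2-TZVP//B3LYP-D3(BJ)/def2-SVP in the gas phase came out 5.3 kcal/mol too high.

Which kind of energy is meant? With the zero-point term the saddle point stands at a 4.4 kcal/mol barrier in electronic energy with zero-point energy above the separated molecules at ωB97M-V/def2-TZVP//B3LYP-D3(BJ)/def2-SVP in the gas phase. Enthalpy comes next, with a 4.3 kcal/mol barrier in enthalpy above the separated molecules at ωB97M-V/def2-TZVP//B3LYP-D3(BJ)/def2-SVP in the gas phase. The free energy of activation is the free-energy difference between the saddle point and its starting point, and it is the quantity that enters a rate. The harmonic treatment yields a 16.6 kcal/mol barrier in free energy (harmonic, 1 atm) above the separated molecules at ωB97M-V/def2-TZVP//B3LYP-D3(BJ)/def2-SVP in the gas phase. Treating the low modes after Grimme brings a 17.8 kcal/mol barrier in free energy (low modes after Grimme, 1 atm) above the separated molecules at ωB97M-V/def2-TZVP//B3LYP-D3(BJ)/def2-SVP in the gas phase. A change of standard state then gives a 15.9 kcal/mol barrier in free energy (low modes after Grimme, 1 M) above the separated molecules at ωB97M-V/def2-TZVP//B3LYP-D3(BJ)/def2-SVP in the gas phase. Going from electronic energy to free energy (low modes after Grimme, 1 M) at B3LYP-D3(BJ)/def2-SVP in the gas phase raises the barrier, counted from the separated molecules, by 12.2 kcal/mol.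

From where is the climb counted? The two partners can meet in a complex, the minimum at the reactant end of the path. Starting from that minimum, the computed climb is a 9.3 kcal/mol barrier in electronic energy above the complex of the two partners at ωB97M-V/def2-TZVP//B3LYP-D3(BJ)/def2-SVP in the gas phase. The same complex, in free energy, gives a 10.3 kcal/mol barrier in free energy (low modes after Grimme, 1 M) above the complex of the two partners at ωB97M-V/def2-TZVP//B3LYP-D3(BJ)/def2-SVP in the gas phase. Counted from the complex of the two partners the barrier in electronic energy at B3LYP-D3(BJ)/def2-SVP in the gas phase is 7.4 kcal/mol higher than counted from the separated molecules. The depth of the complex is no sharp number here: in a double-zeta basis close partners borrow each other's basis functions, and that lowers both the complex and the transition state by a few kcal/mol against the separated molecules.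

Where does the step lead? The path ends with a reaction energy in electronic energy between the minima at the two ends of the path at ωB97M-V/def2-TZVP//B3LYP-D3(BJ)/def2-SVP in the gas phase that comes to -92.7 kcal/mol. The same minima show a reaction energy in electronic energy between the minima at the two ends of the path at B3LYP-D3(BJ)/def2-SVP in the gas phase that comes to -86.8 kcal/mol. The separated molecules show a reaction energy in electronic energy between the separate, relaxed molecules of the two sides at ωB97M-V/def2-TZVP//B3LYP-D3(BJ)/def2-SVP in the gas phase that comes to -97.0 kcal/mol. The blind forecast of -72.0 kcal/mol for the reaction energy in electronic energy between the separate, relaxed molecules of the two sides at ωB97M-V/def2-TZVP//B3LYP-D3(BJ)/def2-SVP in the gas phase came out 25.0 kcal/mol too high.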